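`O=C(CO)C[CH2:1][OH:5]`

H5-H1 has to be made, and C1-H1 and O5-H5 have to be broken, in `O=C(CO)C[CH2:1][OH:5]>>[H][H].O=C(CO)C[CH:1]=[O:5]`. A class here gathers steps in which the same bonds change; in this step a hydrogen-hydrogen bond forms, a carbon-hydrogen bond breaks, a hydrogen-oxygen bond breaks and a carbon-oxygen single bond becomes a double bond; its fellow members are steps that start from one molecule, from two public data sets, recomputed here. The sorting looks at the changing bonds and at which of them share an atom, at nothing beyond in the molecule; the members hold up to 9 non-hydrogen atoms.

What is the starting molecule? It is `O=C(CO)C[CH2:1][OH:5]`, an open chain of four carbons carrying three oxygens. At one end stands a hydroxymethyl group, attached to the carbon of a ketone. That carbon is joined to a methylene carbon, and the methylene carbon is joined to C1, the other end of the chain.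

What sits at the reacting atoms? C1 carries four partners: H1, a second hydrogen without a label, O5, and the methylene carbon that links it to the ketone. O5 is a hydroxyl oxygen, bonded to C1 and H5. Both hydrogens of the new bond come from this one molecule, from two atoms that are bonded to each other.

What do the reacting atoms form at the saddle point? There, H1, C1, O5 and H5 form a ring of four atoms.

What is new in the products? H5-H1 is the bond of a hydrogen molecule, `[H][H]`, which stands apart from the organic product `[O:5]=[CH:1]CC(=O)CO`. In that product O5-C1 rises to a double bond. C1 now bears one hydrogen, O5 bears none, and the end of the chain is an aldehyde group.

The two barriers are taken from the minimum at the reactant end of the path; one level serves throughout, B3LYP-D3(BJ)/def2-SVP, for geometries and harmonic frequencies too; free energies are for an ideal gas at 1 atm, 298.15 K; in this class one molecule passes through the saddle point. From electronic to Gibbs free energy a barrier adds three changes: zero-point energy, thermal enthalpy, and entropy times minus the temperature. This step's barrier goes from 89.7 kcal/mol in electronic energy to 84.0 kcal/mol in free energy: by -5.7 kcal/mol. In the 102 steps counted for this class the median correction is -5.9 kcal/mol, four in five from -6.9 kcal/mol to -5.4 kcal/mol; this step's correction lies inside that range. To estimate a further step of this class, take 5.9 kcal/mol off its electronic barrier and expect to be within 1.0 kcal/mol, as for at least four in five counted steps. Here: 83.8 kcal/mol with the median correction, 84.0 kcal/mol by the calculation: 0.2 kcal/mol apart, inside the margin.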